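`C[C:5](=[O:4])[N-:1][N+:2]#[C:6]c1ccccc1F`

Start with the bonds to be made and broken, C6-O4, N1-C5, C6-N2 and C5-O4, and read them off `C[C:5](=[O:4])[N-:1][N+:2]#[C:6]c1ccccc1F>>C[c:5]1[o:4][c:6](-c2ccccc2F)[n:2][n:1]1`. As drawn, from left to right, this step is a ring closure of an N-acyl nitrile imine to a 1,3,4-oxadiazole.

What do you have on the left? One open chain, `C[C:5](=[O:4])[N-:1][N+:2]#[C:6]c1ccccc1F`, and no second partner. Walk along it with me. A methyl group sits on C5, and C5 carries a double bond to O4. C5 is also bonded to N1, which bears the formal negative charge. N1 is bonded to N2, which bears the formal positive charge, and N2 is joined by a triple bond to C6. On C6 sits a phenyl ring with a fluorine atom ortho to the point of attachment.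

Now, which atoms have to meet? O4 and C6 are the two ends of the chain, and they share no bond in the reactant. Count the atoms that lie between them: C5, N1 and N2, three atoms, so joining the two ends closes a ring of five. C6-O4 forms, and it is the one new bond. Does anything break outright? No, every bond of the reactant stays in place at some order. Three bonds change order as drawn. C5-O4 drops to a single bond. N1-C5 rises to a double bond. C6-N2 drops from a triple bond to a double bond.

What is new in `C[c:5]1[n:1][n:2][c:6](-c2ccccc2F)[o:4]1`? The ring itself, with O4 now bearing both C5 and C6, and both formal charges gone. The methyl group stays on C5 and the fluorophenyl ring stays on C6.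

The geometries come from B3LYP-D3(BJ)/def2-SVP; the barriers, electronic energies in the gas phase, count from the reactant at its lowest located minimum. Between M06-2X/def2-TZVP and ωB97M-V/def2-TZVP this step's barrier moves by -3.3 kcal/mol: from 7.9 kcal/mol to 4.6 kcal/mol. That move has a median of -3.2 kcal/mol in its class (97 steps computed alike) and runs from -3.4 kcal/mol to -3.1 kcal/mol in eight of ten: this step lies inside that span. In eight of ten or more of these steps the class's median, added to the barrier at M06-2X/def2-TZVP, gave the barrier at ωB97M-V/def2-TZVP to within 0.2 kcal/mol: on a next step of the class computed alike allow for that much. For this step too the sum came within the allowance: 4.7 kcal/mol, 0.1 kcal/mol from its barrier at ωB97M-V/def2-TZVP; taken as it is, the barrier at M06-2X/def2-TZVP misses that at ωB97M-V/def2-TZVP by 3.3 kcal/mol; this step is itself among the 97 steps counted.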